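Take the drawing and ask which groups sit on the reacting atoms: `CC(C)[CH2:9][C@@H:5](C)[N+:6](C)(C)[O-:4]>>CC(C)/[CH:9]=[CH:5]\C.C[N:6](C)[OH:4]`. The step drawn here, read from left to right, is a Cope elimination. On the left you have one molecule, an amine oxide. Its nitrogen, N6, carries two methyl groups and a formal plus charge, and its oxygen, O4, carries a formal minus charge. What ties N6 to the carbon chain? A single bond to C5, a stereocentre as drawn, which bears a methyl group. Next door stands C9, a methylene carbon that bears the isopropyl group and the hydrogen H9. On the right you have two neutral molecules. One is a branched alkene, drawn cis: the methyl group on C5 and the isopropyl group on C9 stand on the same side of the double bond. The other is a hydroxylamine, with its two methyl groups on N6 and the former H9 on O4. Which bond is new on the product side? H9-O4 forms. Which bonds are gone? H9-C9 breaks, and C5-N6 breaks, which parts the one molecule into two. Between the carbons, C9-C5 rises to a double bond. The level is B3LYP-D3(BJ)/def2-SVP in the gas phase, for geometries and harmonic frequencies too; both reaction energies are differences between the separate, relaxed molecules of the two sides, product side less reactant side; the class is one in which one molecule becomes two. The correction of this step is -3.8 kcal/mol: its reaction energy is 4.9 kcal/mol in electronic energy and 1.1 kcal/mol with zero-point energy. Zero-point energy is what vibrations hold even at absolute zero; two molecules made from one have fewer vibrations together than the one had. Whatever the class, over 8,144 computed steps in which one molecule becomes two, the largest with 24 non-hydrogen atoms, the corrections centre on a median of -3.8 kcal/mol, with four in five between -5.0 kcal/mol and -2.4 kcal/mol; for a step whose class is not counted, that gives: electronic reaction energy less 3.8 kcal/mol, margin 1.4 kcal/mol. For the 66 steps counted in this class alone the correction has a median of -4.0 kcal/mol and spans -4.3 kcal/mol to -3.6 kcal/mol in four cases of five; this step lies inside that range. The class's rule gives a further step's reaction energy with zero-point energy as its electronic reaction energy less 4.0 kcal/mol, give or take 0.4 kcal/mol, as far as that range reaches from the median; what the margin covers is the correction's spread, not the error of a reaction energy. On this step the rule by the count of molecules gives 1.1 kcal/mol, which is the computed value to the tenth. With the class known, 4.9 kcal/mol less 4.0 kcal/mol comes to 0.9 kcal/mol, which leaves 0.2 kcal/mol to the computed 1.1 kcal/mol, inside the class's margin of 0.4 kcal/mol; here the coarser rule comes nearer.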